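I start with what is drawn. The reactant is `C[C:4](=O)[C:2](O)(O)[C:3](O)=[O:9]`. C4 is the carbonyl carbon of an acetyl group: it carries a methyl group and its own carbonyl oxygen. C4 is bonded to C2. C2 carries two hydroxyl groups and is also bonded to C3. C3 is the carbon of a carboxylic acid group, with one hydroxyl group and the carbonyl oxygen O9.

Now the product, `C[C:4](=O)[O:9][C:3](O)=[C:2](O)O`. The acetyl group sits on O9. So C2-C4 breaks. C4-O9 forms. C2-C3 rises to a double bond. C3-O9 drops to a single bond. The reacting atoms C4, C2, C3 and O9 make a ring of four atoms at the transition state. I commit to that: an acetyl group passed from carbon to oxygen in a single step.

What would one expect from the structures alone? The forecaster reasoned that a four-membered array sets the two changing bonds at a poor angle, so that the barrier should be high. It reasoned that the fragments would soften this. The forecaster pictured C4 turning cation-like as C2-C4 stretches, supported by its own oxygen and methyl group. The forecaster thought that C2 would pass the growing negative charge through C3 onto O9. From this push and pull the forecaster concluded that C2-C4 would change before C4-O9. It expected the acetyl group to swing over and the carbon-oxygen bond to close in a second stage of the same path. The transition state was expected to be central.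

Now I walk the path. I need two conventions. On the energies: what follows is electronic energy at B3LYP-D3(BJ)/def2-SVP in the gas phase wherever nothing else is named, with each barrier counted from the minimum at the reactant end of the path. On the bonds: bond orders are Wiberg bond orders in the IAO basis.

I look near the top, where the acetyl carbon hangs between its old partner and its new one. The calculation gives this much: at 51% of the stretch of the path in which the bonds change the electronic energy at B3LYP-D3(BJ)/def2-SVP in the gas phase is 54.8 kcal/mol above the minimum at the reactant end of the path, with C4-O9 at 1.71 Å (bond order 0.50), C2-C4 at 2.04 Å (0.40). Where is the saddle point itself? By the calculation, the transition state lies at 54% of the stretch of the path in which the bonds change. On its position: the blind forecast that the transition state would be central holds: judged by how far the bond changes have come, the transition state is central.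

Which bond goes when? For the forming bond, C4-O9 is half changed at 50% of the stretch of the path in which the bonds change. For the breaking bond, C2-C4 is half changed at 48% of that stretch. On the sequence: the blind forecast that C2-C4 would change before C4-O9 along the path stays open: the calculation does not settle it. On the shape of the path: the forecast that the path would run in two stages does not hold: along the path the bonds change in one stage.

Next I go to the product end of the stretch and check where C4 has settled. There, at 100% of the stretch of the path in which the bonds change the electronic energy at B3LYP-D3(BJ)/def2-SVP in the gas phase is 39.1 kcal/mol above the minimum at the reactant end of the path, with C4-O9 at 1.41 Å (bond order 0.92), C2-C4 at 2.53 Å (0.05).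

How high is the top? The calculation gives a 55.1 kcal/mol barrier in electronic energy above the minimum at the reactant end of the path at B3LYP-D3(BJ)/def2-SVP in the gas phase. The second level, on the same geometries, gives a 58.8 kcal/mol barrier in electronic energy above the minimum at the reactant end of the path at ωB97M-V/def2-TZVP//B3LYP-D3(BJ)/def2-SVP in the gas phase. On the height: the blind forecast of 42.0 kcal/mol for the barrier in electronic energy above the minimum at the reactant end of the path at B3LYP-D3(BJ)/def2-SVP in the gas phase came out 13.1 kcal/mol too low.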